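Student: How high is the barrier for opening this ring, and how much does the number depend on the level of theory?

Tutor: Let us begin with what the drawing itself tells us, before any energy comes in. Here is the step: `CCO[C@H:1]1[CH2:6][CH:2]=[N:5]1>>CCO/[CH:1]=[N:5]\[CH:2]=[CH2:6]`. On the left stands a ring of four atoms: C1, C6, C2 and N5. C1 carries the ethoxy group, through its oxygen, along with one hydrogen, and its neighbours in the ring are N5 and C6. C6 is a methylene group between C1 and C2. C2 carries one hydrogen and is joined to N5 by a double bond. The ethoxy group therefore stands directly on one end of the bond that has to go. On the right, the same four atoms make an open chain, with the ethoxy group still on C1 and C6 as a methylene end. C6-C1 breaks. N5-C1 rises to a double bond. C2-N5 drops to a single bond. C6-C2 rises to a double bond.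

The step drawn here, read from left to right, is a four-electron ring opening of a 1-azetine.

The drawing leaves three questions open. How high above the ring does the saddle point lie? Where does the open chain lie relative to the ring? And how far do these numbers differ when the level changes while the structures stay as they are?

The saddle point and the minima on both sides were optimised at B3LYP-D3(BJ)/def2-SVP, and each further level below is a single point on those structures. What follows is electronic energy at B3LYP-D3(BJ)/def2-SVP in the gas phase wherever nothing else is named, with each barrier counted from the reactant at its lowest located minimum. For the opening of the ring, the calculation has a barrier of 36.9 kcal/mol in electronic energy above the reactant at its lowest located minimum at B3LYP-D3(BJ)/def2-SVP in the gas phase. For the two ends of the step, it has a -16.0 kcal/mol reaction energy in electronic energy between the separate, relaxed molecules of the two sides at B3LYP-D3(BJ)/def2-SVP in the gas phase.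

Now for the same structures once more: the saddle point stands at a barrier of 41.1 kcal/mol in electronic energy above the reactant at its lowest located minimum at M06-2X/6-311+G(d,p)//B3LYP-D3(BJ)/def2-SVP in the gas phase. Ring and chain are separated by a -11.1 kcal/mol reaction energy in electronic energy between the separate, relaxed molecules of the two sides at M06-2X/6-311+G(d,p)//B3LYP-D3(BJ)/def2-SVP in the gas phase. Going from B3LYP-D3(BJ)/def2-SVP to M06-2X/6-311+G(d,p)//B3LYP-D3(BJ)/def2-SVP, in electronic energy in the gas phase, raises the barrier, counted from the reactant at its lowest located minimum, by 4.1 kcal/mol.

With the basis set changed, the ring opening comes with a barrier of 40.7 kcal/mol in electronic energy above the reactant at its lowest located minimum at M06-2X/def2-TZVP//B3LYP-D3(BJ)/def2-SVP in the gas phase. Ring and chain are separated by a -12.2 kcal/mol reaction energy in electronic energy between the separate, relaxed molecules of the two sides at M06-2X/def2-TZVP//B3LYP-D3(BJ)/def2-SVP in the gas phase. Going from B3LYP-D3(BJ)/def2-SVP to M06-2X/def2-TZVP//B3LYP-D3(BJ)/def2-SVP, in electronic energy in the gas phase, raises the barrier, counted from the reactant at its lowest located minimum, by 3.8 kcal/mol.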